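Bonds to make and break in `C[C:6]1=[CH:1][C@@H:4](F)[O:3]1>>C[C:6](/[CH:1]=[CH:4]\F)=[O:3]`: O3-C4 breaks, O3-C6 rises to a double bond, C1-C4 rises to a double bond, and C6-C1 drops to a single bond. No bond forms here between atoms that were apart; every bond on that list joins neighbours in the ring.

The step drawn here, read from left to right, is a four-electron ring opening of a 2H-oxete.

The reactant is a four-membered ring. Going round it: O3, C4, C1, C6, and back to O3. C6 carries the methyl group, C4 carries the fluorine and a hydrogen, and C1 carries a hydrogen. The fluorine therefore stands on one of the two atoms of the breaking bond, and the methyl group stands on the atom that becomes the ketone carbon. In the product the ring is gone: an open chain with a ketone at C6 and a carbon-carbon double bond ending in the fluorine-bearing C4. Outside the ring, no bond changes.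

Open questions for the saddle point. How long is the breaking bond there, and how far has it gone? What have the other three bonds done by then? Does charge build up on either end of the breaking bond? Where does the structure lie between the two ends of the path?

Start with the breaking bond. Along the path the calculation has an O3-C4 distance of 1.46 Å at the reactant end of the path and an O3-C4 distance of 2.05 Å at the transition state.

The bond orders are of Wiberg's kind, in the IAO basis and the charges are IAO charges, at B3LYP-D3(BJ)/def2-SVP. The two ring bonds to O3 show a bond order of 0.44 for O3-C4 at the transition state and a bond order of 1.41 for O3-C6. The two carbon-carbon bonds show a bond order of 1.29 for C1-C4 and a bond order of 1.38 for C6-C1.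

O3-C4 has covered 55% of the way to its product bond order, and the saddle point is central. The path has a single stage.

Now the two ends of the breaking bond, taken one at a time. The oxygen end starts as O3 with a charge of -0.40 e at the reactant end of the path and appears in the saddle-point structure as O3 with a charge of -0.45 e at the transition state. The carbon end starts as C4 with a charge of 0.38 e at the reactant end of the path and appears in the saddle-point structure as C4 with a charge of 0.37 e at the transition state.

That leaves the energy: how high is the climb, and where does the step end? What follows is free energy (low modes after Grimme, 1 M) at PBE0-D3(BJ)/def2-SVP on geometries from B3LYP-D3(BJ)/def2-SVP in the gas phase wherever nothing else is named, with each barrier counted from the minimum at the reactant end of the path. The climb comes out as a barrier in free energy (low modes after Grimme, 1 M) above the minimum at the reactant end of the path at PBE0-D3(BJ)/def2-SVP//B3LYP-D3(BJ)/def2-SVP in the gas phase that comes to 32.4 kcal/mol. For the end of the step, the calculation has a reaction energy in free energy (low modes after Grimme, 1 M) between the minima at the two ends of the path at PBE0-D3(BJ)/def2-SVP//B3LYP-D3(BJ)/def2-SVP in the gas phase that comes to -18.0 kcal/mol.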